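`Clc1ccccc1[C:4](c1ccccc1Cl)=[O+:1][O-:5].[OH2:3]`

The bonds to be made are C4-O3 and O5-H3, and the bond to be broken is O3-H3, in the step drawn as `Clc1ccccc1[C:4](c1ccccc1Cl)=[O+:1][O-:5].[OH2:3]>>Clc1ccccc1[C:4](c1ccccc1Cl)([O:1][OH:5])[OH:3]`.

The step drawn here, read from left to right, is an addition of the O-H bond of a single water or alcohol molecule across a carbonyl oxide, computed in the gas phase.

What stands on the left side? One molecule there is the carbonyl oxide `[O-:5][O+:1]=[C:4](c1ccccc1Cl)c1ccccc1Cl`. Its carbon C4 bears two ortho-chlorophenyl groups, each with its chlorine on the ring carbon next to the one bonded to C4. C4 is doubly bonded to O1, which carries the formal positive charge, and O1 is singly bonded to O5, which carries the formal negative charge. The partner is a single water molecule, `[OH2:3]`, with O3 as its oxygen and H3 as one of its two hydrogens.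

What stands on the right side? There is one molecule, `[OH:5][O:1][C:4]([OH:3])(c1ccccc1Cl)c1ccccc1Cl`. Its carbon C4 carries the two ortho-chlorophenyl groups, a hydroxy group and a hydroperoxy group, and the drawing shows no formal charge on any of its atoms.

What happens at each reacting atom? O3 binds C4 through the new bond C4-O3 and keeps its other hydrogen, and this pair of atoms is the hydroxy group of the product. H3 passes from O3 to O5: O3-H3 breaks, and O5-H3 forms at the end of the oxygen chain. C4-O1 drops to a single bond, and C4 goes from three bonded neighbours to four. O1 now links C4 to O5, and O5 ends the hydroperoxy group with the former H3.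

All energies are electronic energies in the gas phase; one set of geometries, optimised at B3LYP-D3(BJ)/def2-SVP, serves both levels; by reaction energy is meant the difference between the separate, relaxed molecules of the two sides.

For this step the calculation gives a reaction energy of -41.1 kcal/mol at B3LYP-D3(BJ)/def2-SVP and of -30.8 kcal/mol at B3LYP-D3(BJ)/def2-TZVP, a shift of +10.3 kcal/mol.

Within the class, over 95 counted steps, the median shift is +8.8 kcal/mol, with eight of ten between +6.6 kcal/mol and +10.3 kcal/mol; this step, one of those counted, lies at the upper end of that span.

As to a further step of the class, the estimate of the reaction energy at B3LYP-D3(BJ)/def2-TZVP is the value at B3LYP-D3(BJ)/def2-SVP plus 8.8 kcal/mol, with a margin of 2.2 kcal/mol (how far the span above reaches from its median); the margin tells how well the one level can stand in for the other in this class, not how accurate either is.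

For this step the rule yields -41.1 kcal/mol plus 8.8 kcal/mol, that is -32.3 kcal/mol, against -30.8 kcal/mol at B3LYP-D3(BJ)/def2-TZVP; 1.5 kcal/mol apart, inside the margin. For steps much like this one the more reliable ωB97M-V/def2-TZVP puts the reaction energy about 12 kcal/mol lower than B3LYP-D3(BJ)/def2-TZVP does, which would make it about -43 kcal/mol for this step.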